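Which groups sit on or next to the reacting atoms in `[CH:6]#[N+:1][CH2-:5].Cc1ccc(C[C:8]#[CH:4])cc1>>Cc1ccc(C[C:8]2=[CH:4][CH:6]=[N:1][CH2:5]2)cc1`? The molecule on the left, `[CH:6]#[N+:1][CH2-:5]`, is a chain of three heavy atoms: C6, N1 and C5. C6 carries one hydrogen and a triple bond to the central nitrogen. N1 bears a formal positive charge and carries no hydrogen. C5 is a methylene end with a formal negative charge, joined to the nitrogen by a single bond. Only hydrogen sits on these two end carbons beside the chain itself.

What does the other molecule bring? In `Cc1ccc(C[C:8]#[CH:4])cc1` the triple bond C4-C8 stands at the end of the chain. C4 is the terminal carbon and carries one hydrogen. C8 carries the only substituent at the triple bond: a methylene group joined to a benzene ring, and that ring has a methyl group para to the methylene. Of this substituent, only the methylene group is bonded to a reacting atom.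

The step drawn here, read from left to right, is a 1,3-dipolar cycloaddition of a nitrile ylide to an alkyne.

Which bonds change? Two bonds form, both between carbons. C6-C4 is a new bond joining the two hydrogen-bearing carbons, one from each molecule. C5-C8 is a new bond joining the methylene end to the substituted carbon of the alkyne. Neither molecule loses a bond as drawn. C4-C8 drops to a double bond.

What stands at the end of the step? The product is `Cc1ccc(C[C:8]2=[CH:4][CH:6]=[N:1][CH2:5]2)cc1`. It has a five-membered ring holding one nitrogen and four carbons. Going round from C8, the ring runs through C4, C6, N1 and C5 and back to C8, with double bonds between C8 and C4 and between C6 and N1. The methylene group with its methyl-bearing benzene ring stays on C8. C4 and C6 each keep their one hydrogen, and C5 keeps its two, now lying between the nitrogen and C8. The formal charges of the left-hand molecule are gone from the drawn product.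

A bond's progress is the share made of its change in Wiberg bond order from end to end of the path; the energies, electronic, in the gas phase, at B3LYP-D3(BJ)/def2-SVP, count from the complex of the two partners. 11.8 kcal/mol is the barrier, -88.1 kcal/mol the reaction energy. The saddle point has C6-C4 at 2.43 Å (bond order 0.23) and C5-C8 at 2.46 Å (bond order 0.21).

There the two forming bonds have come 21% of their way on the mean; in its class, 69 steps computed alike, the median is 17% and eight of ten lie between 15% and 20%: this step lies at the upper edge of that span, within a point of its end. Of these steps the half with a reaction energy of -89.7 kcal/mol or under has its saddle points at a median of 16%, the other half at 19%: in this class the bonds have come less far at the saddle points of the more downhill steps; this step is of the less downhill half. Beside two other classes computed alike, from the most downhill on, each with its median reaction energy and the median of how far the bonds have come at its saddle points: this step's own class, 69 steps: -89.7 kcal/mol, 17%; 35 steps of the kind a 1,3-dipolar cycloaddition of a nitrile oxide to an imine: -33.2 kcal/mol, 24%; 138 steps of the kind a [1,5]-sigmatropic shift of an acyl group around a cyclopentadiene ring: -1.4 kcal/mol, 50%. Within 3 points of the median of this step's class: there lie eight of ten or more of its steps, and so much a next step of the class has to allow for; less far the more downhill that next step is.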